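`CC(C)[C:2]1=[C:9](C(F)(F)F)[CH2:4][N:1]=[N:5][CH2:3]1>>CC(C)[C:2]([C:9](C(F)(F)F)=[CH2:4])=[CH2:3].[N:1]#[N:5]`

`COc1ccccc1[C:2]1=[C:9](C(F)(F)F)[CH2:4][N:1]=[N:5][CH2:3]1>>COc1ccccc1[C:2]([C:9](C(F)(F)F)=[CH2:4])=[CH2:3].[N:1]#[N:5]`

Taken from left to right as drawn, each of the two reactions is a retro-Diels-Alder loss of dinitrogen from a 3,6-dihydropyridazine to a diene.

The two structures differ at a single place: the isopropyl member carries an isopropyl group on C2, and the 2-methoxyphenyl member carries a 2-methoxyphenyl group there. On the left-hand side of each reaction stands one molecule, built around a six-membered ring. Its ring atoms run in the order C2, C9, C4, N1, N5, C3. On the right-hand side stand two molecules: dinitrogen, made of N1 and N5, and an open-chain diene whose carbon chain runs C3, C2, C9, C4. The change of bonds is the same in both members. C4-N1 breaks and C3-N5 breaks, and with these two bonds gone the ring is gone. No pair of atoms is joined on the right-hand side that was unconnected on the left-hand side; what the right-hand side has anew are multiple bonds. C4-C9 rises to a double bond, and C2-C3 rises to a double bond. C9-C2 drops to a single bond. N1-N5 is drawn double on the left-hand side and triple on the right-hand side. The changed group sits on C2 on each side, and C2 is itself an atom whose bonds change, as one end of both C2-C3 and C9-C2. On the left-hand side that places the group next to C3 and two bonds from N5; on the right-hand side it stands on an inner carbon of the diene.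

Which member has the lower, that is the more negative, reaction energy is said only for differences above 1.0 kcal/mol; the reaction energies compared come from the single level B3LYP-D3(BJ)/def2-SVP, for the gas phase; reactants and products keep the structures optimised at B3LYP-D3(BJ)/def2-SVP, where their harmonic frequencies are computed as well; either member's reaction energy is a difference between the separate, relaxed molecules of the two sides: right-hand side less left-hand side; each free energy is that of ideal gases at 1 atm and 298.15 K; where one molecule becomes two, vibration is traded for the free motion of a further molecule, and the entropy so gained puts the reaction energy in free energy below the electronic one.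

The reaction energies in electronic energy are -27.9 kcal/mol (the isopropyl member) and -28.1 kcal/mol (the 2-methoxyphenyl member): a difference of 0.2 kcal/mol, too close to call.

The isopropyl member has a reaction energy of -42.1 kcal/mol in free energy, the 2-methoxyphenyl member one of -43.3 kcal/mol: a difference of 1.2 kcal/mol, and the 2-methoxyphenyl member lies lower.

The 2-methoxyphenyl member's reaction energy less the isopropyl member's equals the energy of an exchange on paper, in which the 2-methoxyphenyl member's reaction runs forwards and the isopropyl member's backwards.

The shifts from electronic energy to free energy are -14.2 kcal/mol (the isopropyl member) and -15.2 kcal/mol (the 2-methoxyphenyl member); the difference between the two changes by 1.0 kcal/mol, from -0.2 kcal/mol to -1.2 kcal/mol.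

Within the class (315 counted pairs from 253 reactions), a pair's difference changes by a median of 0.4 kcal/mol, against 14.8 kcal/mol for a reaction energy alone, both as sizes; in eight pairs out of ten the change is 0.8 kcal/mol or less; of 240 pairs with a lower member in electronic energy, that member is still the lower in free energy in 216, the other one in none, and the call is too close in 24; this pair is one of the pairs counted for the class.

If a further pair from the class is to be judged, no correction is applied: the difference in electronic energy is taken over in free energy, and eight times out of ten that misses by 0.8 kcal/mol or less; in 216 of the 240 ranked pairs the lower member stays the same; a difference changes by 0.4 kcal/mol in the median, a reaction energy on its own shifts by 14.8 kcal/mol: at least twice as much; the 0.8 kcal/mol reflects how the differences scatter, not how accurate the harmonic treatment is.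

Held against that rule, this pair's difference changes by 1.0 kcal/mol, outside the rule's 0.8 kcal/mol; no ranking can be given in electronic energy; in free energy the 2-methoxyphenyl member is the lower.

How often such an estimate holds was counted on some computed cases of the class; for further cases it may hold less often.

On the same geometries the more reliable ωB97M-V/def2-TZVP gives electronic reaction energies of -34.4 kcal/mol for the isopropyl member and -34.6 kcal/mol for the 2-methoxyphenyl member.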